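`O=[c:3]1[o:5][c:6](-c2cccc(-c3cc(F)cc(F)c3)c2)[n:4][s:7]1`

Two bonds have to break, C6-O5 and S7-C3, and no pair of atoms that is unjoined on the left is joined on the right: `O=[c:3]1[o:5][c:6](-c2cccc(-c3cc(F)cc(F)c3)c2)[n:4][s:7]1>>O=[C:3]=[O:5].Fc1cc(F)cc(-c2cccc([C:6]#[N+:4][S-:7])c2)c1`.

The step drawn here, read from left to right, is a loss of carbon dioxide from a 1,3,4-oxathiazol-2-one to a nitrile sulfide.

What is the molecule on the left? It is a single five-membered ring with one aryl substituent. The ring atoms run in the order C3, O5, C6, N4, S7. Both bonds that break belong to this ring, and they share no atom.

What sits at the reacting atoms? C3 is a carbonyl carbon: it carries an oxygen outside the ring, and its two ring neighbours are O5 and S7. C6 carries the aryl substituent, a phenyl ring with a second phenyl ring at a meta position. That second ring has fluorine atoms at both of its meta positions. O5, N4 and S7 carry no substituent.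

What stands on the right? There are two molecules. One is carbon dioxide, with C3 between O5 and the former carbonyl oxygen. O5 has lost its link to C6, and C3-O5 rises to a double bond. The other molecule is the nitrile sulfide, which keeps the whole aryl substituent on C6.

How is that second molecule drawn? Its chain runs from C6 through N4 to S7, with S7 as the end atom. C6-N4 is drawn as a triple bond. N4 bears a positive formal charge and S7 a negative one, and the molecule is neutral overall.

The energies are electronic, in the gas phase; reaction energies are differences between the separate, relaxed molecules of the two sides; the geometries come from B3LYP-D3(BJ)/def2-SVP and stay the same at both levels.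

For this step the calculation gives a reaction energy of 14.9 kcal/mol at B3LYP-D3(BJ)/def2-SVP and of 22.3 kcal/mol at ωB97M-V/def2-TZVP; the shift is +7.4 kcal/mol.

Over 261 counted steps of this class, the median shift is +7.5 kcal/mol, with eight of ten between +6.1 kcal/mol and +9.0 kcal/mol; among those counted, this step lies inside that span.

For a further step in this class, its reaction energy at B3LYP-D3(BJ)/def2-SVP plus 7.5 kcal/mol stands for the one at ωB97M-V/def2-TZVP, with a margin of 1.5 kcal/mol (how far that span reaches from its median); it is the shift's spread that the margin measures: how near either level comes to the true value is another matter.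

Applied to this step, the rule turns 14.9 kcal/mol into 22.4 kcal/mol (plus 7.5 kcal/mol); at ωB97M-V/def2-TZVP the calculation gives 22.3 kcal/mol, 0.1 kcal/mol away, inside the margin.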